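Two groups sit on the ring of `CCC(=O)[C@@H](C)[c:7]1[n:6][s:1][c:2](=O)[o:3]1`. C7 carries a side chain whose carbon next to the ring bears a hydrogen, a methyl group and a propanoyl group, and that carbon is a stereocentre. C2 carries an exocyclic carbonyl oxygen. The ring has five atoms and runs from C7 through N6, S1 and C2 to O3 and back to C7, so C7 stands between nitrogen and oxygen, and C2 stands between sulfur and oxygen. The ketone carbon of the side chain lies two bonds from C7, and none of its bonds changes.

The step is drawn as `CCC(=O)[C@@H](C)[c:7]1[n:6][s:1][c:2](=O)[o:3]1>>CCC(=O)[C@@H](C)[C:7]#[N+:6][S-:1].O=[C:2]=[O:3]`. One molecule enters and two come out. Read from left to right, the ring comes apart at two bonds: C7-O3 breaks and S1-C2 breaks in the same step. No new bond forms between atoms that were apart. C2 and O3 keep their link and, with the exocyclic oxygen, make up carbon dioxide, `O=[C:2]=[O:3]`, in which C2-O3 rises to a double bond. C7, N6 and S1 remain joined as a chain in `CCC(=O)[C@@H](C)[C:7]#[N+:6][S-:1]`, where C7-N6 rises to a triple bond. As drawn, N6 there bears a positive formal charge and S1 a negative one. The side chain stays as it was, and the stereocentre keeps its drawn configuration.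

Each number in a solvent rests on single points at the gas-phase geometries, in electronic energy at B3LYP-D3(BJ)/def2-SVP, and is set against the gas phase; the barrier is counted from the minimum at the reactant end of the path; up to 0.5 kcal/mol counts as about the same. For this fragmentation, the calculation finds a barrier of 32.0 kcal/mol in the gas phase. The conductor-like model lowers the barrier by 1.0 kcal/mol in acetonitrile and lowers it by 0.5 kcal/mol in toluene: the second counts as about the same as in the gas phase. SMD lowers the barrier by 1.7 kcal/mol in acetonitrile and lowers it by 0.8 kcal/mol in toluene. For acetonitrile SMD leaves the barrier 0.7 kcal/mol below the conductor-like model's, the larger of the two gaps between the models. The charges are IAO charges. The labelled atoms are the ring atoms C7, N6, S1, C2 and O3 of the reactant as drawn; at them C7-O3 and S1-C2 break, C2-O3 rises to a double bond and C7-N6 rises to a triple bond. Signs aside, the labelled atoms bear 0.18 e less charge at the transition state than at the reactant end of the path. Of every 100 steps computed alike whose labelled atoms bear over 0.10 e less charge, signs aside, at the transition state, acetonitrile in the conductor-like model lowers the barrier in 31, leaves it about the same in 36 and raises it in 33: this step is one of the 31 with the lower barrier; in SMD acetonitrile lowers this step's barrier. This step's gas-phase barrier is better taken from ωB97M-V/def2-TZVP, which on the same geometries gives 39.1 kcal/mol.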